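Notes to self on one ring, read from the drawing before any energy. Here is the step: `CN1[CH2:4][CH:3]=[C:6](c2ccccc2Cl)[CH2:7]1>>Cn1[cH:4][cH:3][c:6](-c2ccccc2Cl)[cH:7]1.[H][H]`. The ring nitrogen carries a methyl group, and it is bonded to both C4 and C7. C6 carries a phenyl ring with a chlorine on the carbon next to the point of attachment. C3 carries one hydrogen and is joined to C6 by the double bond of the reactant. C4 and C7 each carry two hydrogens on the left, and the ones that leave are called H4 on C4 and H7 on C7. The methyl group and the chlorophenyl group stay in place on the right. The step drawn here, read from left to right, is a loss of dihydrogen from a five-membered ring (a 1,4-elimination across the ring).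

Now the bookkeeping. H4-C4 breaks, C7-H7 breaks and H4-H7 forms. C4-C3 rises to a double bond, C6-C7 rises to a double bond and C3-C6 drops to a single bond, as the ring on the right is drawn.

The saddle point and the minima on both sides were optimised at B3LYP-D3(BJ)/def2-SVP in gas phase. Two further levels are single points on those geometries: B3LYP-D3(BJ)/6-31G(d), which has another basis set, and ωB97X-D/6-311+G(d,p), which carries another functional name as well. What does the saddle point cost at the level of the optimisation? What does each single point give for it? How large is each shift?

Barriers are counted from the reactant at its lowest located minimum; unless something else is named they are given in electronic energy, in the gas phase, at B3LYP-D3(BJ)/def2-SVP. For the optimisation level itself, the step has a 44.9 kcal/mol barrier in electronic energy above the reactant at its lowest located minimum at B3LYP-D3(BJ)/def2-SVP in the gas phase. The single point with the other basis set gives a 47.8 kcal/mol barrier in electronic energy above the reactant at its lowest located minimum at B3LYP-D3(BJ)/6-31G(d)//B3LYP-D3(BJ)/def2-SVP in the gas phase. The remaining single point gives a 48.8 kcal/mol barrier in electronic energy above the reactant at its lowest located minimum at ωB97X-D/6-311+G(d,p)//B3LYP-D3(BJ)/def2-SVP in the gas phase.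

Now the two sides of the step as separate molecules, with dihydrogen counted on the right. The optimisation level has a 3.7 kcal/mol reaction energy in electronic energy between the separate, relaxed molecules of the two sides at B3LYP-D3(BJ)/def2-SVP in the gas phase. The single point with the other basis set comes to a 5.7 kcal/mol reaction energy in electronic energy between the separate, relaxed molecules of the two sides at B3LYP-D3(BJ)/6-31G(d)//B3LYP-D3(BJ)/def2-SVP in the gas phase. The remaining single point comes to a 6.7 kcal/mol reaction energy in electronic energy between the separate, relaxed molecules of the two sides at ωB97X-D/6-311+G(d,p)//B3LYP-D3(BJ)/def2-SVP in the gas phase.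

Last come the shifts of the barrier, in the same order of levels. Taking the basis-set change, in electronic energy in the gas phase, the change from B3LYP-D3(BJ)/def2-SVP to B3LYP-D3(BJ)/6-31G(d)//B3LYP-D3(BJ)/def2-SVP raises the barrier, counted from the reactant at its lowest located minimum, by 3.0 kcal/mol. Taking the remaining single point, in electronic energy in the gas phase, the change from B3LYP-D3(BJ)/def2-SVP to ωB97X-D/6-311+G(d,p)//B3LYP-D3(BJ)/def2-SVP raises the barrier, counted from the reactant at its lowest located minimum, by 3.9 kcal/mol.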